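Look at the reactant `C/[CH:8]=[C:5](\N)[NH:4][NH2:3]` before anything else. C5 carries an amino group and the hydrazine chain that starts at N4, and it is double-bonded to C8. C8 bears a methyl group and one hydrogen. At the end of the chain sits N3, which holds H3. Now look at the product `[H]/[N:3]=[NH+:4]\[C-:5](N)[CH2:8]C`. Where has H3 gone? It sits on C8. So C8-H3 forms and N3-H3 breaks. In the drawing C5-C8 drops to a single bond, and N4-N3 rises to a double bond. You also see formal charges that the reactant does not have: plus on N4, minus on C5.

What does the hydrogen pass through on its way? At the saddle point the reacting atoms N3, N4, C5, C8 and H3 form a ring of five atoms. You can trace that ring with a finger on the labelled drawing.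

Now the questions. How high is the barrier for this hydrogen shift? How does the product, with its separated charges, stand against the reactant in energy? And how does each answer depend on the level that is asked? You need a convention before any value is named: energies are given in electronic energy at B3LYP-D3(BJ)/def2-SVP in the gas phase, unless something else is named, and a barrier is counted from the minimum at the reactant end of the path.

The saddle point and the minima on both sides were optimised at one level only, and the other levels are single points on those structures. For the climb to the saddle point, keeping the structures of the saddle point and of the minima on both sides as B3LYP-D3(BJ)/def2-SVP gave them, the barrier in electronic energy above the minimum at the reactant end of the path in the gas phase is 36.5 kcal/mol at B3LYP-D3(BJ)/def2-SVP, 36.7 kcal/mol at B3LYP/def2-SVP and 40.4 kcal/mol at M06-2X/def2-TZVP. What does the dispersion term do here? You can read it directly: at B3LYP-D3(BJ)/def2-SVP, in electronic energy, the D3(BJ) dispersion term moves the barrier, counted from the minimum at the reactant end of the path, by 0.2 kcal/mol, which counts as about the same. With the other named level, going from B3LYP-D3(BJ)/def2-SVP to M06-2X/def2-TZVP//B3LYP-D3(BJ)/def2-SVP, in electronic energy in the gas phase, raises the barrier, counted from the minimum at the reactant end of the path, by 4.0 kcal/mol.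

Then the product side. The geometry's own level yields a reaction energy of 14.5 kcal/mol in electronic energy between the minima at the two ends of the path at B3LYP-D3(BJ)/def2-SVP in the gas phase. Leaving the dispersion term out, you get a reaction energy of 14.6 kcal/mol in electronic energy between the minima at the two ends of the path at B3LYP/def2-SVP//B3LYP-D3(BJ)/def2-SVP in the gas phase. The remaining single point comes out as a reaction energy of 17.7 kcal/mol in electronic energy between the minima at the two ends of the path at M06-2X/def2-TZVP//B3LYP-D3(BJ)/def2-SVP in the gas phase.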